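`O=C(C(F)(F)F)[C:4]1=[CH:9][CH2:5][CH2:7]1`

What stays the same comes first. Both reactions start from a four-membered ring with one double bond in it, and both open that ring to an open chain with two double bonds. The reacting atoms are the same four carbons, C4, C9, C5 and C7. C5 and C7 are the two methylene carbons of the ring. C5-C7 breaks. C5-C9 rises to a double bond. C4-C7 rises to a double bond. C9-C4 drops to a single bond.

One thing changes: the group on C4. In `O=C([C:4]1=[CH:9][CH2:5][CH2:7]1)C(F)(F)F` it is trifluoroacetyl. In `Fc1cc(F)cc([C:4]2=[CH:9][CH2:5][CH2:7]2)c1` it is 3,5-difluorophenyl. I fix its place now. C4 keeps its three neighbours, and no bond to it forms or breaks, yet two of its bonds change order. So the group stands on a reacting atom. C4 is also bonded to C7, one end of the bond that breaks.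

That leaves my questions. How high is each barrier? How does the breaking bond look at each saddle point? Where does each reaction end?

I take the barrier now, and I settle the convention for it: unless something else is named, an energy here is an electronic energy at ωB97M-V/def2-TZVP on geometries from B3LYP-D3(BJ)/def2-SVP in the gas phase, and a barrier is counted from the reactant at its lowest located minimum. Going from the trifluoroacetyl member to the 3,5-difluorophenyl member raises the barrier in electronic energy above the reactant at its lowest located minimum at ωB97M-V/def2-TZVP//B3LYP-D3(BJ)/def2-SVP in the gas phase by 1.1 kcal/mol, from 36.1 kcal/mol to 37.2 kcal/mol.

Now the transition states. I go to C5-C7, the one bond that breaks, with C7 right beside the changed position. By bond order is meant the Wiberg bond order in the IAO basis, at B3LYP-D3(BJ)/def2-SVP. How long is that bond, and how much of its change has it made? The two members are about the same in the C5-C7 distance and the share of its change in bond order that C5-C7 has made, all at the transition state.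

Where does each saddle point stand along the path? The transition state is central in both members.

I move to the end of the step, the open chain against the ring. The reaction energy in electronic energy between the separate, relaxed molecules of the two sides at ωB97M-V/def2-TZVP//B3LYP-D3(BJ)/def2-SVP in the gas phase for the trifluoroacetyl member, -2.6 kcal/mol, is higher than that for the 3,5-difluorophenyl member, -4.7 kcal/mol.

I go back to the two barriers. The barrier in electronic energy above the reactant at its lowest located minimum at B3LYP-D3(BJ)/def2-SVP in the gas phase for the trifluoroacetyl member, 34.1 kcal/mol, is lower than that for the 3,5-difluorophenyl member, 35.5 kcal/mol.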